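The nitrogen of the starting molecule carries two methyl groups, an oxygen and one carbon that bears both a chlorinated benzene ring and a vinyl group: `C[N+:2](C)([C@@H:5](c1ccccc1Cl)[CH:3]=[CH2:7])[O-:8]>>C[N:2](C)[O:8][CH2:7]/[CH:3]=[CH:5]\c1ccccc1Cl`. As drawn, from left to right, this step is a [2,3]-Meisenheimer rearrangement of an allylic amine oxide. In the starting molecule, N2 has a formal plus charge and O8 a formal minus charge. C5, the carbon on N2, is a stereocentre: it holds one hydrogen, C3 and the benzene ring, whose chlorine stands on the ring carbon next to the point of attachment. C3 is joined by a double bond to C7, a methylene end. The chain O8, N2, C5, C3, C7 links the two atoms that become bonded. C7-O8 forms and C5-N2 breaks. C3-C5 rises to a double bond, and C7-C3 drops to a single bond. In the product both formal charges are gone, and O8 stands between N2 and C7. The new double bond carries the chlorinated ring on C5 and the methylene C7 on C3, drawn cis to each other. The stereocentre at C5 is gone as well. A barrier is counted from the reactant at its lowest located minimum; every barrier here is an electronic energy at B3LYP-D3(BJ)/def2-SVP; a solvent model enters by single points alone, on the geometries optimised in the gas phase. The barrier of this step is 10.2 kcal/mol in the gas phase, 12.5 kcal/mol in a conductor-like polarizable continuum model of acetonitrile, and the shift is +2.3 kcal/mol. Across the 45 steps counted in this class, this change of medium moves the barrier by +4.3 kcal/mol in the median; +2.0 kcal/mol to +5.6 kcal/mol covers eight of ten steps; this step belongs to those counted and lies within that span. With a further step of the class in view, to get the barrier in the conductor-like model of acetonitrile, add 4.3 kcal/mol to the one in the gas phase, plus or minus 2.3 kcal/mol, the span's greatest distance from the median; such a margin leaves the continuum model's own error aside; at 2.3 kcal/mol the margin is over half of the median's 4.3 kcal/mol: the rule says which way the barrier shifts rather than how far. Taking this step as the case, 10.2 kcal/mol plus 4.3 kcal/mol is 14.5 kcal/mol, beside 12.5 kcal/mol computed in the conductor-like model of acetonitrile; the two lie 2.0 kcal/mol apart, inside the margin; the barrier in the gas phase, left as it is, lies 2.3 kcal/mol from the value computed in the conductor-like model of acetonitrile. With the geometries unchanged, a better level, ωB97M-V/def2-TZVP, gives this step a gas-phase barrier of 20.1 kcal/mol.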